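Before any number is quoted, what do the drawn structures say? In `CC(=O)[N-:5][N+:4](C)=[CH2:2]` the methylene carbon C2 is doubly bonded to N4, which carries a methyl group and a formal positive charge; its neighbour N5 carries the formal negative charge and an acetyl group. In `COC[C:9]#[CH:6]` the triple bond runs between C9, which bears a methoxymethyl group, and C6, which bears only hydrogen. The product `COC[C:9]1=[CH:6][N:5](C(C)=O)[N:4](C)[CH2:2]1` is a five-membered ring. C2-C9 forms and N5-C6 forms. C2-N4 drops to a single bond, and C6-C9 drops to a double bond. The acetyl group stays on N5, the methyl group on N4, the methoxymethyl group on C9.

How high is the saddle point between these structures? And which number is meant by that question, given that one saddle point can be described in several kinds of energy? A convention has to come first: what follows is electronic energy at ωB97M-V/def2-TZVP on geometries from B3LYP-D3(BJ)/def2-SVP in the gas phase wherever nothing else is named, with each barrier counted from the separated molecules.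

On that footing the calculation finds a 9.5 kcal/mol barrier in electronic energy above the separated molecules at ωB97M-V/def2-TZVP//B3LYP-D3(BJ)/def2-SVP in the gas phase. What does the vibrational ground state do to it? Here going from electronic energy to electronic energy with zero-point energy at B3LYP-D3(BJ)/def2-SVP in the gas phase moves the barrier, counted from the separated molecules, by 1.0 kcal/mol, which counts as about the same. What of the thermal terms up to enthalpy? The frequencies say that going from electronic energy to enthalpy at B3LYP-D3(BJ)/def2-SVP in the gas phase moves the barrier, counted from the separated molecules, by 0.6 kcal/mol, which counts as about the same. With both included the step shows a 10.1 kcal/mol barrier in enthalpy above the separated molecules at ωB97M-V/def2-TZVP//B3LYP-D3(BJ)/def2-SVP in the gas phase.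

Two molecules become one here, and the next question is what the free energy makes of that. In the computed thermochemistry, going from electronic energy to free energy (harmonic, 1 atm) at B3LYP-D3(BJ)/def2-SVP in the gas phase raises the barrier, counted from the separated molecules, by 13.7 kcal/mol. The result is a 23.2 kcal/mol barrier in free energy (harmonic, 1 atm) above the separated molecules at ωB97M-V/def2-TZVP//B3LYP-D3(BJ)/def2-SVP in the gas phase.

That figure still carries a choice of reference. The standard state of a free energy for dissolved species is the agreed concentration, one mole per litre, at which every species is taken, in place of the pressure of one atmosphere used for gases. With that reference the same saddle point has a 21.4 kcal/mol barrier in free energy (harmonic, 1 M) above the separated molecules at ωB97M-V/def2-TZVP//B3LYP-D3(BJ)/def2-SVP in the gas phase.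

How are the softest vibrations handled? With the alternative treatment, going from electronic energy to free energy (low modes after Grimme, 1 atm) at B3LYP-D3(BJ)/def2-SVP in the gas phase raises the barrier, counted from the separated molecules, by 14.3 kcal/mol. At the molar reference this treatment leaves a 21.9 kcal/mol barrier in free energy (low modes after Grimme, 1 M) above the separated molecules at ωB97M-V/def2-TZVP//B3LYP-D3(BJ)/def2-SVP in the gas phase. At the atmospheric reference it leaves a 23.8 kcal/mol barrier in free energy (low modes after Grimme, 1 atm) above the separated molecules at ωB97M-V/def2-TZVP//B3LYP-D3(BJ)/def2-SVP in the gas phase.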